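`C[N+:3](C)([C@@H:8](CCCC#N)[CH3:9])[O-:4]`

A: Start with the groups on the reacting atoms. N3 carries two methyl groups and the oxygen O4, and the drawing gives N3 a plus charge and O4 a minus charge. C8 on N3 bears a chain ending in a cyano group, and C9 next to it is a methyl carbon that holds H9.

B: And the change as drawn?

A: The step runs `C[N+:3](C)([C@@H:8](CCCC#N)[CH3:9])[O-:4]>>N#CCCC[CH:8]=[CH2:9].C[N:3](C)[OH:4]`. The H9-C9 bond breaks, the H9-O4 bond forms, the C8-N3 bond breaks, and C9-C8 rises to a double bond.

B: What class is that?

A: The step drawn here, read from left to right, is a Cope elimination.

B: What would one predict from the structures alone?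

A: The forecaster reasoned that O4 should be a good internal base because of its formal negative charge. It expected the need to align the carbon-hydrogen bond with the nitrogen-oxygen bond to raise the barrier above that of an unconstrained proton transfer.

B: And the overall energy?

A: The forecaster reasoned that losing the charge separation of the amine oxide would favour the neutral products. It expected the new carbon-carbon pi bond and oxygen-hydrogen bond to pay for the broken carbon-nitrogen and carbon-hydrogen bonds, with the step ending downhill.

B: So how high is the climb?

A: Throughout, energies are given in electronic energy at ωB97M-V/def2-TZVP//B3LYP-D3(BJ)/def2-SVP in the gas phase and a barrier is counted from the reactant at its lowest located minimum, unless something else is named. Computed, the step faces a barrier of 26.6 kcal/mol in electronic energy above the reactant at its lowest located minimum at ωB97M-V/def2-TZVP//B3LYP-D3(BJ)/def2-SVP in the gas phase. As for the climb, the blind forecast of 28.0 kcal/mol for the barrier in electronic energy above the reactant at its lowest located minimum at ωB97M-V/def2-TZVP//B3LYP-D3(BJ)/def2-SVP in the gas phase was 1.4 kcal/mol too high, which counts as a hit.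

B: Where else can the count begin?

A: The path itself offers a barrier of 25.7 kcal/mol in electronic energy above the minimum at the reactant end of the path at ωB97M-V/def2-TZVP//B3LYP-D3(BJ)/def2-SVP in the gas phase.

B: And the same structures under other methods?

A: Level after level on the same structures (the saddle point and the minima on both sides, from B3LYP-D3(BJ)/def2-SVP), the barrier in electronic energy above the reactant at its lowest located minimum in the gas phase reads 17.4 kcal/mol at B3LYP-D3(BJ)/def2-SVP, 21.5 kcal/mol at B3LYP/6-31G(d), 21.3 kcal/mol at B3LYP-D3(BJ)/6-31G(d), 22.1 kcal/mol at PBE0-D3(BJ)/def2-TZVP and 26.6 kcal/mol at ωB97M-V/def2-TZVP.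

B: What are the shifts, method by method?

A: Going from B3LYP-D3(BJ)/def2-SVP to B3LYP/6-31G(d)//B3LYP-D3(BJ)/def2-SVP, in electronic energy in the gas phase, raises the barrier, counted from the reactant at its lowest located minimum, by 4.1 kcal/mol. In the same way, going from B3LYP-D3(BJ)/def2-SVP to B3LYP-D3(BJ)/6-31G(d)//B3LYP-D3(BJ)/def2-SVP, in electronic energy in the gas phase, raises the barrier, counted from the reactant at its lowest located minimum, by 3.9 kcal/mol. Likewise, going from B3LYP-D3(BJ)/def2-SVP to PBE0-D3(BJ)/def2-TZVP//B3LYP-D3(BJ)/def2-SVP, in electronic energy in the gas phase, raises the barrier, counted from the reactant at its lowest located minimum, by 4.7 kcal/mol.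

B: Where does the step lead?

A: The path closes on a 0.7 kcal/mol reaction energy in electronic energy between the minima at the two ends of the path at ωB97M-V/def2-TZVP//B3LYP-D3(BJ)/def2-SVP in the gas phase. The same path ends with a -2.3 kcal/mol reaction energy in electronic energy between the minima at the two ends of the path at B3LYP-D3(BJ)/def2-SVP in the gas phase. The calculation finds a 7.9 kcal/mol reaction energy in electronic energy between the separate, relaxed molecules of the two sides at ωB97M-V/def2-TZVP//B3LYP-D3(BJ)/def2-SVP in the gas phase. The blind forecast of -6.0 kcal/mol for the reaction energy in electronic energy between the separate, relaxed molecules of the two sides at ωB97M-V/def2-TZVP//B3LYP-D3(BJ)/def2-SVP in the gas phase was 13.9 kcal/mol too low.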